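A: Start with the groups in `Cc1ccc([C:4]#[N+:6][CH-:5]/[CH:7]=[C:2](/C)[CH3:1])cc1>>Cc1ccc(/[CH:4]=[N:6]/[CH:5]=[CH:7]\[C:2](C)=[CH2:1])cc1`. C4 carries a benzene ring with a methyl group on it, and N6 stands between C4 and C5. N6 bears the formal positive charge, C5 the formal negative one. C5 is joined to C7, and C7 to C2. C2 carries two methyl groups, and C1, which holds H1, is one of them.

B: Which bonds must change as drawn?

A: H1-C1 breaks and H1-C4 forms. C1-C2 rises to a double bond, C2-C7 drops to a single bond, C7-C5 rises to a double bond, and C4-N6 drops from a triple to a double bond. As drawn, from left to right, this step is a [1,6] shift of hydrogen from a methyl group, cis to the dipole on the far carbon of the vinyl group, to the nitrile carbon of a C-vinyl nitrile ylide, giving a 2-azatriene.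

B: Where was the saddle point located, and what is open?

A: The saddle point and the minima on both sides were optimised at B3LYP-D3(BJ)/def2-SVP, in gas phase. Every other level here is a single point on those geometries. What is open is how high the barrier stands at each level, and what the reaction energy is.

B: Begin at the level of the geometries, then. How high is the barrier for moving H1 across to C4?

A: Energies are given in electronic energy at B3LYP-D3(BJ)/def2-SVP in the gas phase and a barrier is counted from the reactant at its lowest located minimum, unless something else is named. The calculation gives a barrier that comes to 12.5 kcal/mol in electronic energy above the reactant at its lowest located minimum at B3LYP-D3(BJ)/def2-SVP in the gas phase.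

B: And the two ends of the step?

A: They lie apart by a reaction energy of -24.8 kcal/mol in electronic energy between the reactant and the product, each at its lowest located minimum at B3LYP-D3(BJ)/def2-SVP in the gas phase.

B: Now the same functional family as a single point. What does B3LYP/def2-SVP give for the barrier?

A: Here we have a barrier that comes to 15.2 kcal/mol in electronic energy above the reactant at its lowest located minimum at B3LYP/def2-SVP//B3LYP-D3(BJ)/def2-SVP in the gas phase. Going from B3LYP-D3(BJ)/def2-SVP to B3LYP/def2-SVP//B3LYP-D3(BJ)/def2-SVP, in electronic energy in the gas phase, raises the barrier, counted from the reactant at its lowest located minimum, by 2.7 kcal/mol.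

B: What about the two ends there?

A: They lie apart by a reaction energy of -23.5 kcal/mol in electronic energy between the reactant and the product, each at its lowest located minimum at B3LYP/def2-SVP//B3LYP-D3(BJ)/def2-SVP in the gas phase.

B: Next, a different name altogether. What comes from M06-2X/6-31G(d) on those geometries?

A: On those geometries, the calculation yields a barrier that comes to 14.9 kcal/mol in electronic energy above the reactant at its lowest located minimum at M06-2X/6-31G(d)//B3LYP-D3(BJ)/def2-SVP in the gas phase. Going from B3LYP-D3(BJ)/def2-SVP to M06-2X/6-31G(d)//B3LYP-D3(BJ)/def2-SVP, in electronic energy in the gas phase, raises the barrier, counted from the reactant at its lowest located minimum, by 2.4 kcal/mol.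

B: And the two ends, for this last one?

A: The single points there put them apart by a reaction energy of -27.3 kcal/mol in electronic energy between the reactant and the product, each at its lowest located minimum at M06-2X/6-31G(d)//B3LYP-D3(BJ)/def2-SVP in the gas phase.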